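Which bonds does the step `[CH:8]#[N+:4][NH-:2].CN(Cc1ccccc1)[C:9]#[N:6]>>CN(Cc1ccccc1)[c:9]1[nH:2][n:4][cH:8][n:6]1` make and break, and where does it stand in its class?

The bonds to be made are C8-N6 and N2-C9. C8-N4 and N6-C9, both triple as drawn on the left side, each drops to a double bond in a Kekulé drawing of the product.

As drawn, from left to right, this step is a 1,3-dipolar cycloaddition of a nitrile imine to a nitrile.

The left side holds two molecules. The nitrile imine `[CH:8]#[N+:4][NH-:2]` is a chain of three atoms: C8 carries one hydrogen, N4 bears the positive formal charge, and N2 carries one hydrogen and the negative formal charge. The nitrile `CN([C:9]#[N:6])Cc1ccccc1` has its cyano group, C9 and N6, on an amine nitrogen that also bears a methyl group and a benzyl group. At these reacting ends, N6 carries neither hydrogen nor group, and C9 carries the amine nitrogen as its one substituent. The right side is one molecule, the triazole `CN(Cc1ccccc1)[c:9]1[n:6][cH:8][n:4][nH:2]1`, which has no formal charges. Its five-membered ring runs C9, N2, N4, C8, N6 and back to C9, with three nitrogens and two carbons.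

A reaction energy is the difference between the separate, relaxed molecules of the two sides; the two levels differ in how the energy is computed, not in the structures: the geometries are those of B3LYP-D3(BJ)/def2-SVP; all energies are electronic energies in the gas phase.

This step's reaction energy reads -85.8 kcal/mol at M06-2X/def2-TZVP and -88.7 kcal/mol at ωB97M-V/def2-TZVP; the shift is -2.9 kcal/mol.

Over 63 counted steps of this class, the shift has a median of -2.6 kcal/mol, eight of ten from -3.4 kcal/mol to -1.9 kcal/mol; among those counted, this step lies inside that span.

For a further step in this class, take 2.6 kcal/mol off its reaction energy at M06-2X/def2-TZVP to estimate the one at ωB97M-V/def2-TZVP, allowing 0.8 kcal/mol, that span's farthest reach from its median; the margin tells how well the one level can stand in for the other in this class, not how accurate either is.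

On this step: -85.8 kcal/mol less 2.6 kcal/mol gives -88.4 kcal/mol, where ωB97M-V/def2-TZVP gives -88.7 kcal/mol, 0.3 kcal/mol away, inside the margin.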